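`C/[C:3]([CH:2]=[O:8])=[C:6](\N)O`

The question is how far the barrier of this ring closure differs between two kinds of calculation on one set of geometries, whether the step goes with its class, and what to allow for on a next step of that class. On C6 of the reactant stand an amino group and a hydroxyl group; C3, at the other end of the carbon-carbon double bond, carries a methyl group and the formyl group, whose carbon is C2 and whose oxygen is O8, as drawn in `C/[C:3]([CH:2]=[O:8])=[C:6](\N)O>>C[C:3]1=[CH:2][O:8][C@:6]1(N)O`. Sorted by what happens to the bonds, this step stands with steps that start from one molecule, from a public data set, recomputed alike, in which likewise a carbon-oxygen bond forms, a carbon-carbon single bond becomes a double bond, a carbon-carbon double bond becomes a single bond and a carbon-oxygen double bond becomes a single bond. In the steps of one class the same bonds change and the same ones share an atom; the members have at most 9 non-hydrogen atoms. The reactant is one open-chain molecule, in which O8, C2, C3 and C6 are linked in a row by a double, a single and a double bond. C6-O8 forms between the two ends of that row. C6-C3 drops to a single bond, C3-C2 rises to a double bond, and C2-O8 drops to a single bond. At the saddle point the reacting atoms form a ring of four atoms. The product is a four-membered ring holding one oxygen: C6 now bears the amino group, the hydroxyl group, O8 and C3, and is drawn as a stereocentre, while C3 bears the methyl group and C2 its one hydrogen. Geometries from B3LYP-D3(BJ)/def2-SVP; on them electronic energies in the gas phase, barriers from the minimum at the reactant end of the path. The barrier of this step: 48.7 kcal/mol at B3LYP/def2-SVP; 49.3 kcal/mol at B3LYP-D3(BJ)/def2-SVP; the move, +0.6 kcal/mol. The class's own record, 123 steps computed alike: a median move of +0.3 kcal/mol, eight of ten from -0.2 kcal/mol to +0.7 kcal/mol: this step lies inside that span. A small median move, +0.3 kcal/mol: the allowance is what to mind; the barrier at B3LYP-D3(BJ)/def2-SVP of a next step computed alike is estimated by its barrier at B3LYP/def2-SVP with the class's median added, give or take 0.5 kcal/mol: the sum lay that near in eight of ten or more of the steps counted. Taken as it is, this step's barrier at B3LYP/def2-SVP misses the one at B3LYP-D3(BJ)/def2-SVP by 0.6 kcal/mol; with the median added the sum reads 49.0 kcal/mol and misses by 0.3 kcal/mol: within the allowance. This step is itself among the 123 steps counted.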